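Note to self, bonds to make and break, read off the drawing `C=CC[N+:1](=[CH2:9])[O-:6].C[C:2](C)=[CH2:7]>>C=CC[N:1]1[CH2:9][C:2](C)(C)[CH2:7][O:6]1`: C9-C2 and O6-C7 are the two that form, C9-N1 drops to a single bond, and C2-C7 drops to a single bond. As drawn, from left to right, this step is a 1,3-dipolar cycloaddition of a nitrone to an alkene.

Now the partners. The nitrone `C=CC[N+:1](=[CH2:9])[O-:6]` has a positive formal charge on N1, which carries a double bond to the methylene carbon C9, a single bond to O6, and an allyl group. O6 bears the negative formal charge. The alkene `[CH2:7]=[C:2](C)C` is isobutene: C2 bears two methyl groups and is doubly bonded to C7, a methylene end. Of these two alkene carbons, the one with the methyl groups takes C9 and the methylene end takes O6.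

The product `C=CC[N:1]1[CH2:9][C:2](C)(C)[CH2:7][O:6]1` has a new five-membered ring, made up of N1, C9, C2, C7 and O6. The formal charges on N1 and O6 are gone, and C2 now bears four carbon substituents: its two methyl groups, C9 and C7.

B3LYP-D3(BJ)/def2-SVP, gas phase, for energies, geometries and harmonic frequencies alike; in this class two molecules meet at the saddle point, and both barriers count from the separated molecules. No vibration is ever at rest; what all of them keep at absolute zero is the zero-point energy, and its change enters the barrier. +1.7 kcal/mol: that is the correction of this step, whose barrier is 11.4 kcal/mol in electronic energy and 13.1 kcal/mol with zero-point energy. In the 319 steps counted for this class the median correction is +1.6 kcal/mol, four in five from +1.2 kcal/mol to +1.9 kcal/mol; this step's correction lies inside that range. With 1.6 kcal/mol added, the electronic barrier met the barrier with zero-point energy within 0.4 kcal/mol in at least four of five counted steps; the same serves for a further step of the class. For this step the sum is 13.0 kcal/mol, the computed barrier 13.1 kcal/mol: a gap of 0.1 kcal/mol, inside the margin.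

How often such an estimate holds was counted on some computed cases of the class; for further cases it may hold less often.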